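`COc1ccccc1[C@@:4]1(C(F)(F)F)[CH2:3][C:5](=O)[O:6]1>>COc1ccccc1[C:4](C(F)(F)F)=[O:6].O=[C:5]=[CH2:3]`

`CC(=O)OC[C@:4]1(C(F)(F)F)[CH2:3][C:5](=O)[O:6]1>>CC(=O)OC[C:4](C(F)(F)F)=[O:6].O=[C:5]=[CH2:3]`

One class holds both reactions shown: taken from left to right as drawn, either one is a [2+2] cycloreversion of a beta-lactone to a ketene and a carbonyl compound.

One group separates the two structures: the substituent on C4, a 2-methoxyphenyl group in the 2-methoxyphenyl member and an acetoxymethyl group in the acetoxymethyl member. On the left-hand side each member has a single molecule, a lactone with a four-membered ring. Around that ring run C4, C3, C5 and O6: C3 is a methylene carbon, C5 carries an exocyclic carbonyl oxygen, and C4 carries the trifluoromethyl group beside the varied group. On the right-hand side each member has two molecules: a trifluoromethyl ketone, whose carbonyl group is made up of C4 and O6, and ketene, made up of C3, C5 and the exocyclic oxygen. The bond changes are the same in both members. C3-C4 and O6-C5 are gone from the right-hand side. C4-O6 rises to a double bond, and C3-C5 rises to a double bond. The varied group stands directly on C4, an atom whose bonds change, on both sides of each reaction. In the 2-methoxyphenyl member a carbon of the benzene ring is bonded to C4, and the methoxy group sits on the neighbouring ring carbon, further off. In the acetoxymethyl member a methylene carbon is bonded to C4, and the acetate oxygen stands on that methylene carbon. On the right-hand side the varied group belongs to the ketone, and ketene carries none of it.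

Only the medium changes; the reaction energies stay electronic and at B3LYP-D3(BJ)/def2-SVP; two reaction energies within 1.0 kcal/mol of each other are too close to call; otherwise the more negative one is named as the lower; either member's reaction energy is a difference between the separate, relaxed molecules of the two sides: right-hand side less left-hand side; the same structures, those optimised in the gas phase, are used in both media.

In the gas phase the reaction energy of the 2-methoxyphenyl member is 34.2 kcal/mol and that of the acetoxymethyl member 36.4 kcal/mol; the two differ by 2.2 kcal/mol, with the 2-methoxyphenyl member the lower.

In a conductor-like polarizable continuum model of acetonitrile, 33.7 kcal/mol is computed as the reaction energy of the 2-methoxyphenyl member, 35.6 kcal/mol as that of the acetoxymethyl member; the 2-methoxyphenyl member's reaction energy is the lower of the two, by 1.9 kcal/mol.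

The difference, the acetoxymethyl member's reaction energy less the 2-methoxyphenyl member's, is what a formal exchange would cost or give: the acetoxymethyl member's reaction forwards together with the 2-methoxyphenyl member's backwards.

Between the gas phase and the conductor-like model of acetonitrile the shifts in reaction energy are -0.5 kcal/mol for the 2-methoxyphenyl member, -0.8 kcal/mol for the acetoxymethyl member: the difference goes from +2.2 kcal/mol to +1.9 kcal/mol, a change of 0.3 kcal/mol.

From 138 reactions of this class 170 pairs were formed and counted: this change of medium shifts a reaction energy by 0.4 kcal/mol and the difference within a pair by 0.5 kcal/mol, median sizes; in eight pairs out of ten the difference changes by at most 1.0 kcal/mol; a lower member is named in the gas phase in 136 pairs; in the conductor-like model of acetonitrile that member stays lower in 129, gives way in none, and the call is too close in 7; this pair was itself counted.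

Given a further pair from this class, take the difference as it stands in the gas phase and use that value in the conductor-like model of acetonitrile: eight pairs out of ten stay within 1.0 kcal/mol; of the 136 ranked pairs the ranking survives in 129; for a single reaction energy the median shift, 0.4 kcal/mol, is not above the 0.5 kcal/mol by which a difference changes; what is measured is the change of medium, not the error of the continuum model.

Held against that rule, this pair's difference changes by 0.3 kcal/mol, within the rule's 1.0 kcal/mol; in the gas phase as in the conductor-like model of acetonitrile, the lower reaction energy belongs to the 2-methoxyphenyl member.

How often such an estimate holds was counted on some computed cases of the class; for further cases it may hold less often.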